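Two bonds have to be made in `C1CC1[N+:7](=[CH2:6])[O-:9].C[C:4]#[C:1]C1CCC1>>C[C:4]1=[C:1](C2CCC2)[CH2:6][N:7](C2CC2)[O:9]1`: C6-C1 and O9-C4. No bond is drawn as broken outright, because every pair of atoms joined in the two partners stays joined.

As drawn, from left to right, this step is a 1,3-dipolar cycloaddition of a nitrone to an alkyne.

In the nitrone `C1CC1[N+:7](=[CH2:6])[O-:9]`, the chain of C6, N7 and O9 has a methylene end at C6. N7 bears a cyclopropyl group and the formal positive charge, and O9 bears the formal negative charge. In the alkyne `C[C:4]#[C:1]C1CCC1`, C1 and C4 are the two carbons of the triple bond: C1 carries a cyclobutyl group and C4 a methyl group. In `C[C:4]1=[C:1](C2CCC2)[CH2:6][N:7](C2CC2)[O:9]1`, C1 is joined to C6, C6 to N7, N7 to O9, O9 to C4 and C4 back to C1, which makes a ring of five atoms. C6-N7, drawn double in the nitrone, drops to a single bond. C1-C4 is drawn triple in the alkyne and double in the ring. N7 and O9 carry no formal charge in the ring. The cyclopropyl and cyclobutyl rings are drawn intact on both sides, and so is the methyl group.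

Three things stay open: where on the path the transition state lies, how high it stands, and how far the forming bonds have come there.

Throughout, energies are given in electronic energy at B3LYP-D3(BJ)/def2-SVP in the gas phase and a barrier is counted from the complex of the two partners, unless something else is named. The bond orders are of Wiberg's kind, in the IAO basis.

The atoms to watch are C6 and C1, and O9 and C4: 1% into the stretch of the path in which the bonds change, the electronic energy at B3LYP-D3(BJ)/def2-SVP in the gas phase stands at 8.3 kcal/mol above the complex of the two partners; C6-C1 is 2.68 Å long (bond order 0.06), O9-C4 is 2.56 Å long (0.05).

Where does the transition state lie? The transition state comes at 42% of the stretch of the path in which the bonds change.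

How high does it stand? The calculation finds a barrier that comes to 17.2 kcal/mol above the complex of the two partners, in electronic energy at B3LYP-D3(BJ)/def2-SVP in the gas phase. Beside it stands a barrier that comes to 20.0 kcal/mol above the complex of the two partners, in electronic energy at ωB97M-V/def2-TZVP//B3LYP-D3(BJ)/def2-SVP in the gas phase.

How far have the forming bonds come at the transition state? Early or late is judged here by the bond orders: on average the two forming bonds have come 33% of their way at the transition state (early under 40%, late over 60%), which makes it early; the place on the way, in per cent of the stretch, is a second measure. The path runs in one stage.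

The bonds to read next are C6-C1 and O9-C4: 75% into the stretch of the path in which the bonds change, the electronic energy at B3LYP-D3(BJ)/def2-SVP in the gas phase stands at 1.6 kcal/mol below the complex of the two partners; C6-C1 is 1.69 Å long (bond order 0.85), O9-C4 is 1.82 Å long (0.69).

At 75% of that stretch the path is not yet at its end: the energy there lies 36.0 kcal/mol above the minimum at the product end of the path. The computed step carries a reaction energy that comes to -37.6 kcal/mol between the minima at the two ends of the path, in electronic energy at B3LYP-D3(BJ)/def2-SVP in the gas phase.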